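`Clc1cc(Cl)ccc1-c1cc(F)c(N(C(c2c(cccc2)O)=O)C[CH:3]=[CH2:6])[c:7]c1`

The bonds at issue are C6-C7 and C6-C3, in the step `Clc1cc(Cl)ccc1-c1cc(F)c(N(C(c2c(cccc2)O)=O)C[CH:3]=[CH2:6])[c:7]c1>>c1cc(c(O)cc1)C(N1c2[c:7]([CH2:6][CH:3]C1)cc(-c1ccc(cc1Cl)Cl)cc2F)=O`. C6-C7 forms and C6-C3 drops to a single bond; neither side of the drawing shows a bond that breaks. This is a six-membered ring closure by an aryl radical onto an allyl group. The reactant carries its radical centre on C7, a carbon of the fluorinated arene. One neighbour of C7 is the ring carbon that bears the amide nitrogen. Fluorine stands on the other side of that nitrogen-bearing carbon, and the dichlorophenyl group stands on the ring carbon meta to C7. The nitrogen also carries the ortho-hydroxybenzoyl group and the allyl group, whose methylene links it to C3, while C6 is the terminal alkene carbon. The new ring holds six atoms: the nitrogen, the allyl methylene, C3, C6, C7 and the nitrogen-bearing ring carbon. In the product as drawn, the radical centre is C3, inside this ring. How far apart are C6 and C7 at the saddle point, and how far has C6-C3 stretched there? The saddle point has C6-C7 at 2.34 Å in the transition structure and a C6-C3 distance of 1.34 Å at the saddle point. Set beside these is a C6-C3 distance of 1.32 Å at the start of the path. The closed ring has C6-C7 at 1.51 Å at the path's product end and a C6-C3 distance of 1.49 Å at the product end of the path. What is the barrier, and where does the step finish? For the energies, gas-phase electronic energy is meant, measured from the path's first minimum. The origin of both geometries and energies is OrbMol v2, a neural network potential. The ring closure faces a barrier that comes to 3.4 kcal/mol. The step comes with a -40.1 kcal/mol reaction energy between the two end minima. The path started from a single initial conformer. The potential was trained to match ωB97M-V with def2-TZVPD.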